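Bonds to sort out in `FC(F)(F)[C:7]1=[C:6](c2ccoc2)[C@@H:9]2CC[C@H:5]1[C:4]2=[O:3]>>[O+:3]#[C-:4].FC(F)(F)[C:7]1=[CH:5]CC[CH:9]=[C:6]1c1ccoc1`: C9-C4 and C5-C4 break, and the drawing joins no two atoms that were unconnected. The reactant is a ketone built on a six-membered carbon ring. Walking that ring: C7, C6, C9, two methylene groups, C5, back to C7. The carbonyl carbon C4 stands outside this ring, joined to C9 and to C5, and double-bonded to O3. C9 and C5 carry one hydrogen each. C7 bears the trifluoromethyl group, and C6 bears a furan ring, attached through a ring carbon that has no bond to the furan oxygen. Once its two ring links are cut, C4 leaves with O3 as carbon monoxide: C4-O3 rises from a double to a triple bond as drawn, with a formal plus on O3 and a formal minus on C4. In the ring left behind, C9-C6 rises to a double bond, C7-C5 rises to a double bond, and C6-C7 drops to a single bond. The product is a diene: C9 and C5, each with its hydrogen, are now alkene carbons, and a single bond links the two new double bonds.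

33 reactions that we have computed ourselves make up a card (the numbers of one class's reactions, counted together) of this reaction's class: each is, as drawn, a cheletropic loss of carbon monoxide from a cyclic ketone to a diene; without exception they start from a 7-norbornenone with groups on both carbons of the double bond; they have 15 to 19 non-hydrogen atoms in all. A barrier counts from the minimum at the reactant end of the path; all energies are electronic, at ωB97M-V/def2-TZVP//B3LYP-D3(BJ)/def2-SVP in the gas phase. The barriers on the card centre on a median of 38.1 kcal/mol and, for eight of ten, stay between 35.6 kcal/mol and 39.3 kcal/mol. On its own members, one left out at a time, the card's estimate errs by 1.2 kcal/mol on the mean and stays within two kcal/mol for 82% of them. For this reaction, left out of the count, the card says 38.1 kcal/mol. Computed, this reaction's barrier comes to 38.9 kcal/mol. This barrier lies inside the span in which eight of ten of the card's barriers lie. Estimate and calculation lie 0.8 kcal/mol apart, the estimate too low; on the mean the card errs by 1.2 kcal/mol, so this miss is the smaller. For the two breaking bonds the card keeps two counts: one of the shorter and one of the longer in each reaction; at the saddle point, the shorter breaking bond (C9-C4 here): between 1.96 Å and 2.10 Å in eight of ten of the card's reactions, 2.05 Å by the card's estimate, 2.09 Å in the calculation; the longer breaking bond (C5-C4 here): between 2.11 Å and 2.27 Å in eight of ten of the card's reactions, 2.16 Å by the card's estimate, 2.13 Å in the calculation.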